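On seeing `[H]/[N:3]=[C:5](O)\[CH:4]=[CH:7]\C` and the ring `C[CH:7]1[NH:3][C:5](O)=[CH:4]1`, the forecaster thought of a four-electron ring closure of a conjugated chain that has nitrogen at one terminus. The drawn structures show what has to happen. The termini N3 and C7 are joined, so C7-N3 forms and a ring of four atoms closes. C4-C7 drops to a single bond, C5-C4 rises to a double bond, and C5-N3 drops to a single bond. The hydroxyl group stands on C5 and the methyl group on C7, on both sides of the arrow.

The forecaster reasoned that the open chain should be the more comfortable arrangement, and it reasoned that the closure would therefore cost energy. The forecaster judged that neither the hydroxyl group nor the methyl group would alter that cost by much. From the energy cost it inferred that the transition state should already look like the ring, so a late saddle point was expected. For the length of the new bond the forecaster thought of closures between two carbon termini, and it expected a somewhat smaller separation where one terminus is nitrogen and the saddle point lies late. The barrier was expected to lie in the range of other thermal closures of this electron count.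

The geometry comes before the energies. As for the course of the reaction, the path runs in one stage. At the saddle point the calculation gives C7-N3 at 2.09 Å at the transition state, and at the far side of the path it gives C7-N3 at 1.52 Å at the product end of the path. A convention is needed for what follows: bond orders are Wiberg bond orders in the IAO basis and charges are IAO charges, at B3LYP-D3(BJ)/def2-SVP. The calculation gives C7-N3 with a bond order of 0.58 at the transition state, and on the scale of its whole change C7-N3 has made 59% of its change in bond order. The three bonds of the old chain appear as C4-C7 with a bond order of 1.28, C5-C4 with a bond order of 1.50 and C5-N3 with a bond order of 1.27. For the charges at the two termini the calculation gives -0.51 e on N3 at the reactant end of the path and -0.08 e on C7; at the saddle point they stand at -0.52 e on N3 at the transition state and 0.01 e on C7.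

The question of height remains, and it too needs a convention: the level is M06-2X/def2-TZVP//B3LYP-D3(BJ)/def2-SVP in the gas phase and the energies are given in electronic energy, unless something else is named; a barrier is counted from the minimum at the reactant end of the path. The calculation gives a barrier of 59.7 kcal/mol in electronic energy above the minimum at the reactant end of the path at M06-2X/def2-TZVP//B3LYP-D3(BJ)/def2-SVP in the gas phase. For the step as a whole it gives a reaction energy of 26.0 kcal/mol in electronic energy between the minima at the two ends of the path at M06-2X/def2-TZVP//B3LYP-D3(BJ)/def2-SVP in the gas phase.

The verdicts can now be taken item by item. On the length of the new bond, the blind forecast of 2.05 Å for C7-N3 at the transition state came out 0.04 Å too short, which counts as a hit. On the place of the saddle point along the path, the blind forecast that the transition state would be late does not hold: the saddle point is central. On the height, the blind forecast of 44.0 kcal/mol for the barrier in electronic energy above the minimum at the reactant end of the path at M06-2X/def2-TZVP//B3LYP-D3(BJ)/def2-SVP in the gas phase came out 15.7 kcal/mol too low.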